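`F[Si:3](F)(F)[CH2:6]/[CH:4]=[CH:7]/Cl>>F[Si:3](F)(F)[C@H:7](Cl)[CH:4]=[CH2:6]`

`FC(F)(F)c1cccc(/[CH:7]=[CH:4]/[CH2:6][Si:3](F)(F)F)c1>>FC(F)(F)c1cccc([C@@H:7]([CH:4]=[CH2:6])[Si:3](F)(F)F)c1`

Read from left to right, both reactions drawn here are of one class: each is a 1,3-silyl shift of an allylsilane.

One group on C7 separates the two reactants: a chlorine atom in the chloro member, a 3-(trifluoromethyl)phenyl ring in the 3-(trifluoromethyl)phenyl member. The rest of the two reactants is common to both. Each is a three-carbon allyl chain with a trifluorosilyl group, Si3 and its three fluorine atoms, attached to the methylene carbon C6. C6 is joined to C4, and C4 is joined by a double bond, drawn trans, to C7, which carries one hydrogen and the varied group.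

In both reactions Si3-C7 forms and Si3-C6 breaks, and the trifluorosilyl group stays intact as it changes carbon. In the same step C4-C7 drops to a single bond and C6-C4 rises to a double bond.

The varied group therefore stands directly on a reacting atom, C7, the carbon that takes up the bond to Si3. In the chloro member, chlorine is that group's only atom. In the 3-(trifluoromethyl)phenyl member, one ring carbon is bonded to C7, and the trifluoromethyl group stands further off, meta to that ring carbon.

Each product has a terminal vinyl group, C4 double-bonded to the methylene end C6. Its C7 is a stereocentre bearing hydrogen, the vinyl group, the trifluorosilyl group and either chlorine or the substituted ring.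

Which barrier is the lower is said only for gaps over 1.0 kcal/mol; the geometries come from B3LYP-D3(BJ)/def2-SVP for both levels; electronic energy and the gas phase apply to every barrier here; for either member a barrier is the height above the reactant at its lowest located minimum.

At B3LYP-D3(BJ)/def2-SVP, the chloro member has a barrier of 50.8 kcal/mol and the 3-(trifluoromethyl)phenyl member one of 47.1 kcal/mol; the 3-(trifluoromethyl)phenyl member's is the lower by 3.7 kcal/mol.

For the chloro member the barrier at B3LYP-D3(BJ)/def2-TZVP is 52.7 kcal/mol, for the 3-(trifluoromethyl)phenyl member it is 49.7 kcal/mol; the gap is 3.0 kcal/mol, and the lower barrier is the 3-(trifluoromethyl)phenyl member's.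

With the change of level the chloro member's barrier moves by +1.9 kcal/mol and the 3-(trifluoromethyl)phenyl member's by +2.6 kcal/mol; the 3-(trifluoromethyl)phenyl member's barrier less the chloro member's makes a gap of -3.7 kcal/mol before the change and of -3.0 kcal/mol after, a move of 0.7 kcal/mol.

Over 257 counted pairs, made of 198 reactions of this class, the sizes of the moves have these medians: 1.3 kcal/mol for a barrier, 0.1 kcal/mol for a gap; for eight of ten gaps the move is 0.4 kcal/mol or less; counted over the 166 pairs whose gap is called at B3LYP-D3(BJ)/def2-SVP: the same order at B3LYP-D3(BJ)/def2-TZVP in 157, the other order in none, too close to call in 9; this pair is among those counted.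

When a further pair of the class is taken up, the gap at B3LYP-D3(BJ)/def2-TZVP is estimated as the gap at B3LYP-D3(BJ)/def2-SVP, plus or minus 0.4 kcal/mol in eight cases of ten; a barrier by itself moves by 1.3 kcal/mol in the median, at least twice as far as a gap (0.1 kcal/mol); what is counted is what the change of level does to a pair's gap, not the error of either level.

Here the gap moves by 0.7 kcal/mol, which is beyond the allowance of 0.4 kcal/mol; and the order stands: the lower barrier is the 3-(trifluoromethyl)phenyl member's at B3LYP-D3(BJ)/def2-SVP and at B3LYP-D3(BJ)/def2-TZVP.

How often such an estimate holds was counted on some computed cases of the class; for further cases it may hold less often.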